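`CC(=O)[N-:5]/[N+:2](C)=[N:1]/C.C[C:3](CC#N)=[CH2:8]`

The ring of reacting atoms at the transition state has five members, N5, N2, N1, C3 and C8, and its shape is exo; the reaction as drawn is `CC(=O)[N-:5]/[N+:2](C)=[N:1]/C.C[C:3](CC#N)=[CH2:8]>>CC(=O)[N:5]1[N:2](C)[N:1](C)[C@:3](C)(CC#N)[CH2:8]1`.

Left side, the nitrogen partner: `C/[N:1]=[N+:2](\C)[N-:5]C(C)=O`. It is an open chain of three nitrogens. N5 at one end carries the acetyl group and a formal minus charge. N2 in the middle carries a methyl group and a formal plus charge. N1 at the other end carries a methyl group. N1-N2 is drawn as a double bond, N2-N5 as a single one.

Now the other partner: `[CH2:8]=[C:3](C)CC#N`. C3-C8 is its double bond. C8 is a plain methylene end, and C3 bears a methyl group and a cyanomethyl arm. The cyano group is drawn unchanged on both sides of the arrow, so I can leave it out of the bookkeeping.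

Note to self: pair the ends. The chain ends are N1 and N5, the double bond ends are C3 and C8, and the atoms alone allow two pairings. The product settles it: `CC(=O)[N:5]1[CH2:8][C@@:3](C)(CC#N)[N:1](C)[N:2]1C`. N1 is bonded to C3, and N5 is bonded to C8. So N1-C3 forms and N5-C8 forms in the same step, C3-C8 drops to a single bond, and N1-N2 drops to a single bond.

Check the product as drawn. It has a ring of five atoms, three adjacent nitrogens and two carbons. Both formal charges are gone: each nitrogen now has three single bonds and is neutral. C3 now holds four different groups, namely N1, C8, the methyl group and the cyanomethyl arm, so it is a stereocentre, and the product is drawn as one configuration.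

Each number in a solvent rests on single points at the gas-phase geometries, in electronic energy at B3LYP-D3(BJ)/def2-SVP, and is set against the gas phase; the barrier is counted from the complex of the two partners; up to 0.5 kcal/mol counts as about the same.

The calculation finds a barrier of 14.5 kcal/mol in the gas phase for this step.

For acetonitrile, the conductor-like model raises the barrier by 1.1 kcal/mol; SMD raises it by 1.1 kcal/mol.

For toluene, the conductor-like model raises the barrier by 0.6 kcal/mol; SMD raises it by 0.4 kcal/mol: the second counts as about the same as in the gas phase.

Between the two solvents in the conductor-like model the barrier differs by 0.5 kcal/mol, which counts as about the same.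

By charge is meant the IAO charge.

The labelled atoms are the chain nitrogens N1, N2 and N5 and the double bond carbons C3 and C8; at them N1-C3 and N5-C8 form, and N1-N2 and C3-C8 drop to single bonds.

Signs aside, the labelled atoms bear 0.29 e less charge at the transition state than at the reactant end of the path.

In every 100 steps computed alike whose labelled atoms bear over 0.10 e less charge, signs aside, at the transition state, acetonitrile in the conductor-like model lowers the barrier in 31, raises it in 34 and leaves it about the same in 35: this step belongs to the 34 with the higher barrier; in SMD acetonitrile raises this step's barrier.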